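What sits on the reacting atoms? In `CC(=O)[N-:8][N+:7](C)=[CH2:9]` the atoms N8, N7 and C9 stand in a row. N8 bears the formal negative charge and an acetyl group, N7 bears the formal positive charge and a methyl group, and C9 is a methylene end. In `C[CH:3]=[CH2:6]` C3 bears a methyl group and C6 is a methylene end.

Which bonds must change? C9-C3 forms and N8-C6 forms, which gives `CC(=O)[N:8]1[CH2:6][C@H:3](C)[CH2:9][N:7]1C`. The product as drawn holds a saturated ring of five atoms. C9-N7 drops to a single bond and C3-C6 drops to a single bond.

What would one expect for the energies from the structures alone? The forecaster reasoned that two pi bonds are traded for two sigma bonds, so the step should run strongly downhill. It reasoned that the acetyl group steadies the negative charge of the starting dipole, and that this should take away some of the driving force. The forecaster thought the same group would make N8 a weaker nucleophile. To the forecaster propene was a plain alkene, and neither partner was expected to be much activated. The forecaster judged that the barrier would lie mid-range for such dipoles with simple alkenes.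

How are the energies counted? For everything below, the level is ωB97M-V/def2-TZVP//B3LYP-D3(BJ)/def2-SVP in the gas phase and the energies are given in electronic energy, unless something else is named; a barrier is counted from the separated molecules.

How high is the endo saddle point? The calculation finds a barrier of 14.0 kcal/mol in electronic energy above the separated molecules at ωB97M-V/def2-TZVP//B3LYP-D3(BJ)/def2-SVP in the gas phase. On this height, the blind forecast of 17.0 kcal/mol for the barrier in electronic energy above the separated molecules at ωB97M-V/def2-TZVP//B3LYP-D3(BJ)/def2-SVP in the gas phase was 3.0 kcal/mol too high.

What does ring closure give back? The two sides are linked by a reaction energy of -49.0 kcal/mol in electronic energy between the separate, relaxed molecules of the two sides at ωB97M-V/def2-TZVP//B3LYP-D3(BJ)/def2-SVP in the gas phase. The blind forecast of -39.0 kcal/mol for the reaction energy in electronic energy between the separate, relaxed molecules of the two sides at ωB97M-V/def2-TZVP//B3LYP-D3(BJ)/def2-SVP in the gas phase was 10.0 kcal/mol too high.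

What do other levels make of the same geometries? Side by side, the barrier in electronic energy above the separated molecules in the gas phase, always with the saddle point and the minima on both sides as optimised at B3LYP-D3(BJ)/def2-SVP, comes to 8.2 kcal/mol at B3LYP-D3(BJ)/def2-SVP, 16.6 kcal/mol at B3LYP/6-31G(d), 12.2 kcal/mol at M06-2X/6-311+G(d,p), 7.3 kcal/mol at PBE0-D3(BJ)/def2-SVP and 14.0 kcal/mol at ωB97M-V/def2-TZVP.

How does each stand against the geometry's own level? As a start, going from B3LYP-D3(BJ)/def2-SVP to B3LYP/6-31G(d)//B3LYP-D3(BJ)/def2-SVP, in electronic energy in the gas phase, raises the barrier, counted from the separated molecules, by 8.4 kcal/mol. Next, going from B3LYP-D3(BJ)/def2-SVP to M06-2X/6-311+G(d,p)//B3LYP-D3(BJ)/def2-SVP, in electronic energy in the gas phase, raises the barrier, counted from the separated molecules, by 3.9 kcal/mol. Finally, going from B3LYP-D3(BJ)/def2-SVP to PBE0-D3(BJ)/def2-SVP//B3LYP-D3(BJ)/def2-SVP, in electronic energy in the gas phase, moves the barrier, counted from the separated molecules, by 1.0 kcal/mol, which counts as about the same.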